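Which bonds change in `c1cc(O)c[c:9]c1N(C(=O)c1cc(=O)c2c(o1)ccc(c2)O)C[CH:1]=[CH2:6]>>c12N(C[C@@H:1]([c:9]1cc(O)cc2)[CH2:6])C(=O)c1cc(c2c(ccc(c2)O)o1)=O`? C1-C9 forms, and C6-C1 becomes single. As drawn, no bond breaks.

The step is an attack of an aryl radical on an allyl group that closes a five-membered ring.

Which groups sit on or next to the reacting atoms? In the reactant C9 is an aryl carbon with an unpaired electron, bonded to the ring carbon that bears the nitrogen. A hydroxy group stands meta to C9 on this ring. The nitrogen holds the allyl group through its methylene carbon, which is bonded to C1. C6 is the terminal methylene carbon of the double bond. The nitrogen also bears the carbonyl group of an amide, which joins it to a fused ring system with a second hydroxy group. In the product C6 carries the unpaired electron, outside the new ring.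

What does the double bond measure in the reactant? The allyl group has C6-C1 at 1.32 Å at the start of the path.

How far apart are C1 and C9 in the transition structure, and how far has C6-C1 stretched? The structure there has C1-C9 of length 2.30 Å at the saddle point, alongside C6-C1 at 1.35 Å in the transition state.

And in the closed ring? The two bonds appear as C1-C9 at 1.52 Å at the product end, alongside C6-C1 at 1.48 Å at the end of the path.

How high is the barrier, and where does the step finish? Here barriers count from the minimum on the reactant side, as gas-phase electronic energy. A neural network potential named OrbMol v2 supplied both energies and geometries. The ring closure faces a 3.1 kcal/mol barrier. The step has a reaction energy of -34.4 kcal/mol between the path's two minima. The barrier comes from a single starting conformer. The potential imitates ωB97M-V with def2-TZVPD.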